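Let us put the two molecules on the board and read off what sits where. The reaction as drawn is `C[C:2](C#N)=[N+:7]=[N-:9].CN(C)[C:5]#[N:1]>>CN(C)[C:5]1=[N:1][N:9]=[N:7][C@@:2]1(C)C#N`. In the left molecule, C2 carries a methyl group and a cyano group and is double-bonded to N7, which in turn is double-bonded to the terminal nitrogen N9. The formal charges stand on these two nitrogens: plus on N7, minus on N9. In the right molecule, C5 carries a dimethylamino group and is triple-bonded to the terminal nitrogen N1.

The step drawn here, read from left to right, is a 1,3-dipolar cycloaddition of a diazo compound to a cyano group.

Now we match the ends. The drawn product joins C2 to C5 and N9 to N1, so two bonds form, C2-C5 and N9-N1. Reading round the product from C2, we pass N7, N9, N1 and C5 and come back to C2, so the new ring holds five atoms. C2-N7 drops to a single bond, and C5-N1 drops to a double bond. N7-N9 is drawn double on both sides of the arrow. The cyano group in play belongs to the right molecule; the one on C2 stays intact in the drawing. C2 now has four different neighbours: C5, N7, the methyl group and the cyano group. The drawn product carries no formal charges.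

That is what the drawing gives us, and for the rest we turn to the calculation. We fix one convention now: what follows is electronic energy at B3LYP-D3(BJ)/def2-SVP in the gas phase, with each barrier counted from the complex of the two partners, wherever nothing else is named. For the bonds we watch, charges are IAO charges and bond orders are Wiberg bond orders in the IAO basis.

Where on the path does the transition state lie?

39% of the stretch of the path in which the bonds change lies before the transition state. The atoms to watch at that point are C2 and C5, and N9 and N1: at 39% of the stretch of the path in which the bonds change, the electronic energy at B3LYP-D3(BJ)/def2-SVP in the gas phase is 29.9 kcal/mol above the complex of the two partners, with C2-C5 at 2.13 Å (bond order 0.36), N9-N1 at 2.13 Å (0.33).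

How high is that climb? The calculation gives a barrier that comes to 29.9 kcal/mol above the complex of the two partners, in electronic energy at B3LYP-D3(BJ)/def2-SVP in the gas phase. Right beside it we place a barrier that comes to 30.3 kcal/mol above the complex of the two partners, in electronic energy at ωB97M-V/def2-TZVP//B3LYP-D3(BJ)/def2-SVP in the gas phase.

How far have the two forming bonds changed at the transition state? The two forming bonds have made 34% of their change in bond order at the transition state, on average: by that measure (under 40% early, over 60% late) it is early; where it lies on the way, in per cent of the stretch, is another measure. The path has a single stage.

We turn once more to C2 and C5, and to N9 and N1, at the close of the stretch. There, at 100% of the stretch of the path in which the bonds change, the electronic energy at B3LYP-D3(BJ)/def2-SVP in the gas phase is 3.6 kcal/mol below the complex of the two partners, with C2-C5 at 1.56 Å (bond order 0.92), N9-N1 at 1.47 Å (1.05).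

The path goes on beyond the point at 100% of that stretch: the energy there is still 5.7 kcal/mol above the minimum at the product end of the path. The step as a whole comes out with a -9.3 kcal/mol reaction energy between the minima at the two ends of the path, in electronic energy at B3LYP-D3(BJ)/def2-SVP in the gas phase.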